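`c1c(ccc(c1)-c1c([n:8][c:1]([C:2](=[O:5])[N:7]2[CH2:3]CCC[C@H:4]2CC[OH:6])s1)-c1ccc(cc1)OC)OC`

Start with the rings: a thiazole carries a methoxyphenyl ring on each of two neighbouring carbons, and its remaining carbon, C1, sits between the sulfur and N8 and holds the carbonyl carbon C2, which is bonded to N7, the nitrogen of a piperidine ring: `c1c(ccc(c1)-c1c([n:8][c:1]([C:2](=[O:5])[N:7]2[CH2:3]CCC[C@H:4]2CC[OH:6])s1)-c1ccc(cc1)OC)OC`. Your question was this: how much energy does it take to turn C2-N7? No bond forms or breaks: this is a rotation around the bond from carbon to nitrogen of a tertiary amide. The moving part joins carbonyl C2 to N7, whose ring neighbours are C3, a methylene, and C4, a branched carbon bearing a hydroxyethyl arm that ends in H6. A neural network potential named OrbMol v2 provided the energies and geometries.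

The forecaster reasoned that turning C2-N7 would break the donation of the N7 lone pair into the carbonyl. It judged that a hindered piperidine amide in the gas phase, with nothing polar around to favour the charge-separated form, should have a modest barrier, and it weighed the demand of the electron-poor thiazole against that ring's competing conjugation and the crowding at branched C4. It thought H6 might lean toward the now pyramidal N7 at the saddle and help a little. At the start it placed C4 on the thiazole side, with H6 offered to N8 and the ring twisting somewhat to relieve crowding. At the end it placed C3 facing the thiazole and C4 beside O5, where the hydroxyl could reach the carbonyl oxygen through a loop, and it rated O5 a better acceptor than N8 and saw the thiazole regaining planarity, which put the end slightly lower. At the saddle it expected N7 to lose its double-bond character and C2-N7 to stretch toward a single-bond length.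

Here is what the calculation found. In the form it leaves C3 stands on the side of O5, and in the form it reaches C4 does. The measure is gas-phase electronic energy, from the starting minimum. The answer to your question is a barrier of 6.4 kcal/mol. The path was traced from one initial conformer. For the barrier the guess came to 14.5 kcal/mol, 8.1 kcal/mol too high. The second minimum sits 2.5 kcal/mol below the first, and the path carries a barrier of 8.9 kcal/mol for the way back. The guess for end minus start, -1.0 kcal/mol, proved 1.5 kcal/mol too high. The potential mimics ωB97M-V with def2-TZVPD.

Now the geometry. C2-N7 is 1.35 Å in the form it leaves, 1.42 Å in the transition structure and 1.36 Å in the form it reaches. On the axis at the saddle point the forecaster offered 1.45 Å, which is 0.03 Å too long. The angle sum at N7 goes from 360° in the form it leaves to about 335° at the saddle and to 355° in the form it reaches. C2-O5 is 1.22 Å in the form it leaves, 1.21 Å at the transition state and 1.22 Å in the form it reaches. The torsion O5-C2-N7-C3 moves from about -10° through 63° at the transition state to about 150°. At the transition state the dihedral angle O5-C2-N7-C4 comes to -61°; it is about 175° in the form it leaves and about -5° in the form it reaches. At the saddle point C3 and C4 straddle the carbonyl plane and lean toward O5. Just one of the two ways over the top was followed. The hydroxyl arm and the thiazole complete the picture. H6···N8 passes from 2.0 Å in the form it leaves to 2.0 Å at the saddle and to 3.1 Å in the form it reaches. A turn about C1-C2 comes with the motion: the twist about C1-C2 (zero when flat) goes from about 80° in the form it leaves to about 15° at the transition state and to about 35° in the form it reaches.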